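`CCc1cccc(-[c:9]2[n:8][s:6][c:3](=O)[o:5]2)c1`

Start with C9-O5 and S6-C3, the two bonds to watch in the reaction as drawn, `CCc1cccc(-[c:9]2[n:8][s:6][c:3](=O)[o:5]2)c1>>CCc1cccc([C:9]#[N+:8][S-:6])c1.O=[C:3]=[O:5]`.

The step drawn here, read from left to right, is a loss of carbon dioxide from a 1,3,4-oxathiazol-2-one to a nitrile sulfide.

What do you have on the left? You have one molecule, a five-membered ring with an aryl group on it. Going round the ring, you meet C9, N8, S6, C3 and O5. What sits at those atoms? C9 carries the aryl group, a benzene ring with an ethyl group meta to the link. C3 carries an exocyclic oxygen, doubly bonded and unlabelled. N8, S6 and O5 carry no substituent.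

And on the right? You have two molecules. One is the nitrile sulfide, a chain of C9, N8 and S6, with a formal positive charge on N8 and a formal negative charge on S6, the end atom. The other is carbon dioxide, built from C3, O5 and the exocyclic oxygen.

Which bonds are gone? C9-O5 breaks and S6-C3 breaks. Which are new? On the right, no two atoms are bonded that were unbonded on the left. C3-O5 rises to a double bond, and C9-N8 is drawn as a triple bond in the nitrile sulfide.

All energies are electronic energies in the gas phase; by reaction energy is meant the difference between the separate, relaxed molecules of the two sides; the two levels differ in how the energy is computed, not in the structures: the geometries are those of B3LYP-D3(BJ)/def2-SVP.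

This step's reaction energy reads 14.5 kcal/mol at B3LYP-D3(BJ)/def2-SVP and 11.5 kcal/mol at B3LYP-D3(BJ)/def2-TZVP: a shift of -3.0 kcal/mol.

Within the class, over 261 counted steps, the same change of level shifts the reaction energy by -2.9 kcal/mol in the median, by -3.2 kcal/mol to -2.2 kcal/mol in eight of ten; among those counted, this step lies inside that span.

On a further step of the class, the reaction energy at B3LYP-D3(BJ)/def2-TZVP is estimated as the one at B3LYP-D3(BJ)/def2-SVP less 2.9 kcal/mol; 0.7 kcal/mol is the margin (how far that span reaches from its median); the margin is on the shift between the two levels alone, not on how accurate either level is.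

Worked on this step, 14.5 kcal/mol less 2.9 kcal/mol makes 11.6 kcal/mol; at B3LYP-D3(BJ)/def2-TZVP the calculation gives 11.5 kcal/mol; the difference, 0.1 kcal/mol, is inside the margin. With the geometries unchanged, a better level, ωB97M-V/def2-TZVP, gives this step a reaction energy of +21.7 kcal/mol.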